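`[CH2:8]=[N+:9]=[N-:1].C/[CH:2]=[CH:7]/C>>C[C@H:2]1[CH2:8][N:9]=[N:1][C@@H:7]1C`

`[CH2:8]=[N+:9]=[N-:1].C/[CH:2]=[CH:7]/Sc1ccccc1>>C[C@H:2]1[CH2:8][N:9]=[N:1][C@@H:7]1Sc1ccccc1`

Read from left to right, both reactions drawn here are of one class: each is a 1,3-dipolar cycloaddition of a diazo compound to an alkene. Both reactions share one diazo partner, diazomethane, in which the methylene carbon C8 is bonded to the central nitrogen N9, which carries a positive formal charge, and N9 is bonded to the terminal nitrogen N1, which carries a negative one. Both also share the reacting core of the alkene partner: a trans double bond between C2 and C7, with a methyl group on C2. In the methyl member and the phenylthio member alike, two bonds form, C8-C2 and N1-C7. No bond is severed outright: C8-N9 drops to a single bond and C2-C7 drops to a single bond. The one group that is changed stands on C7, an atom that gains a bond in the reaction. In the methyl member C7 carries a methyl group, and the two ends of the alkene bear the same group. In the phenylthio member C7 carries a phenylthio group: a sulfur atom bonded directly to C7 and to a benzene ring. Each product is a five-membered ring running C2, C8, N9, N1, C7, with a double bond between the two nitrogens and no formal charges. C2 and C7 become stereocentres; C2 bears the methyl group in both products, and C7 retains the group it carried in the alkene.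

The numbers compared are electronic energies at B3LYP-D3(BJ)/def2-SVP; one set of geometries, from the gas phase, serves both media; the two barriers have the same kind of zero: the separated molecules; at 1.0 kcal/mol or less a gap counts as too close to call. The methyl member's barrier stands at 15.4 kcal/mol and the phenylthio member's at 14.3 kcal/mol in the gas phase, a gap of 1.1 kcal/mol with the phenylthio member as the lower. The barriers in a conductor-like polarizable continuum model of acetonitrile are 16.2 kcal/mol for the methyl member and 14.5 kcal/mol for the phenylthio member, a gap of 1.7 kcal/mol with the phenylthio member as the lower. The barriers move by +0.8 kcal/mol for the methyl member and by +0.2 kcal/mol for the phenylthio member between the gas phase and the conductor-like model of acetonitrile; with its sign, as the phenylthio member's barrier less the methyl member's, the gap reads -1.1 kcal/mol and then -1.7 kcal/mol: a move of 0.6 kcal/mol. Across 120 counted pairs of 137 reactions in this class, a barrier's move has a median size of 0.8 kcal/mol, a gap's move one of 0.5 kcal/mol, and eight of ten gaps move by no more than 1.1 kcal/mol; counted over the 100 pairs whose gap is called in the gas phase: the same order in the conductor-like model of acetonitrile in 95, the other order in none, too close to call in 5; the count takes in this pair too. For a further pair of this class, the gap in the gas phase stands for the gap in the conductor-like model of acetonitrile, give or take 1.1 kcal/mol in eight cases of ten; a single barrier moves further, though by less than twice as much: 0.8 kcal/mol in the median against 0.5 kcal/mol; the 1.1 kcal/mol comes from the spread of the gaps' moves and says nothing of the error of the continuum model. The gap of this pair moves by 0.6 kcal/mol, which lies within the 1.1 kcal/mol that covers eight cases of ten; and the order stands: the lower barrier is the phenylthio member's in the gas phase and in the conductor-like model of acetonitrile.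

How often such an estimate holds was counted on some computed cases of the class; for further cases it may hold less often.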